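Question: for the reaction `C[CH:2]([CH3:1])[CH2:3]O.[O:5]=[N:6][NH2:10]>>C[CH:2]=[CH2:1].O[CH2:3][N@H+:6]([O-:5])[NH2:10]`, how high is the barrier, how long are the changing bonds at the saddle point, and what does the transition state look like?

The forecaster could see the drawn structures, the list of bonds that change, and the method and medium that were to be used; it could see no number of the calculation. The reactants are `C[CH:2]([CH3:1])[CH2:3]O` and `[O:5]=[N:6][NH2:10]`, the products `C[CH:2]=[CH2:1]` and `O[CH2:3][N@H+:6]([O-:5])[NH2:10]`. Read off the drawings, C1-H1 breaks and C2-C3 breaks in the alcohol. On the nitrogen partner, H1-N6 forms, C3-N6 forms and O5-N6 drops to a single bond, so that N6 carries four substituents and a formal positive charge in the product, with O5 as the negative oxide next to it. What remains of the carbon chain is propene, in which C2-C1 rises to a double bond. The reacting atoms C1, C2, C3, N6 and H1 form a ring of five atoms at the transition state.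

The forecaster reasoned that cleaving a carbon-carbon bond in a saturated alcohol is costly and that a simple alkene as product would give back little for it. It reasoned that H1 sits on a plain methyl group, away from any heteroatom, and that its removal would therefore be costly as well. In the forecaster's view the charge-separated nitrogen product would be a poor energy sink in the gas phase. The forecaster concluded that the transition state should look like the products, that is, late. It pictured C1-H1 stretched beyond a normal bond of its kind and expected C3-N6 to be far along toward closing. The forecaster thought that two strong single bonds cleaved in one five-centre array around a nitrogen with so many neighbours should make the barrier very high.

The saddle point and the energies are the RGD1 data set's: electronic energies at B3LYP-D3/TZVP in the gas phase, each side as the set optimised it, each molecule on its own. The set assigned the saddle point to this reaction with a trained classifier and reports no path followed from it at a DFT level. Bond orders (Wiberg, IAO basis) and IAO charges are ours, at B3LYP-D3(BJ)/def2-SVP on the set's geometries.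

The geometry comes before the energies, and the hydrogen transfer is the place to begin. The optimised saddle point has C1-H1 measuring 1.43 Å at the transition state, and on this distance the forecast of 1.38 Å for C1-H1 was 0.05 Å too short, which counts as a hit. On its other side the hydrogen finds H1-N6 measuring 1.21 Å. The two heavy-atom distances around C3 are next. The carbon-carbon contact appears as C2-C3 measuring 2.41 Å. Toward nitrogen the structure shows C3-N6 measuring 2.40 Å. The forecast of 2.05 Å for C3-N6 was 0.35 Å too short.

Bond orders tell how much of each bond is present at these distances. For the two bonds to N6, the bond order of C3-N6 at the transition state, 0.25, is smaller than that of H1-N6, 0.52. For the two bonds of the alcohol that break, the bond order of C1-H1 at the transition state, 0.34, and that of C2-C3, 0.38, are about the same. The alkene bond shows a bond order of 1.43 for C2-C1 at the transition state. Expressed as shares of the change between the reactant and product pictures, H1-N6 has made 62% of its change in bond order, and C1-H1 has made 65% of its change in bond order. Around the hydroxymethyl carbon, C2-C3 has made 62% of its change in bond order, whereas C3-N6 has made 28% of its change in bond order. The four bonds can be set against one another: at the transition state, H1-N6, C1-H1 and C2-C3 are about equally far along, and C2-C3 is further along than C3-N6 at the transition state. As a single figure for the four, on average the four forming and breaking bonds stand at 54% of their change in bond order at the transition state. Regarding the position of the saddle point between the two sides, the blind forecast that the transition state would be late does not hold: the saddle point is central.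

The energies remain. The two sides differ by a 33.0 kcal/mol reaction energy. For the back reaction the calculation has a 55.4 kcal/mol reverse barrier above the separate products. In the forward direction the answer to the question of height is a barrier above the separate reactants that comes to 88.4 kcal/mol; the blind forecast of 68.0 kcal/mol for the barrier was 20.4 kcal/mol too low.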